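Begin at the reactant end of the path, before any bond has started to change. On the board you have `C[Si](C)(C)C/[CH:9]=[CH:5]/[O:8][CH2:2][C:4]#[CH:6]>>C[Si](C)(C)C[C@H:9]([CH:6]=[C:4]=[CH2:2])[CH:5]=[O:8]`. The step drawn here, read from left to right, is a propargyl Claisen-type [3,3]-sigmatropic rearrangement to an allene.

What do you have at the left? One open-chain molecule, an ether. O8 joins two carbon arms. On one side stands C5, doubly bonded to C9, and this alkene is drawn trans. On the other side stands C2, a methylene carbon bonded to C4, and C4 is triply bonded to C6, a terminal alkyne carbon with one hydrogen. Read the reacting atoms as a chain, then: C9, C5, O8, C2, C4, C6.

What does that chain bear? C9 carries one hydrogen and a trimethylsilylmethyl group, so the silicon stands one carbon away from C9. C5 carries one hydrogen, C2 carries two, and C4 carries none. The trimethylsilylmethyl group is the only substituent other than hydrogen on the chain.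

Which bonds change? One bond forms: C9-C6 joins the two ends of the chain. One bond breaks: O8-C2 is lost, and the ether link goes with it. Four further bonds change their order. C5-O8 rises to a double bond. C9-C5 drops to a single bond. C2-C4 rises to a double bond. C4-C6 drops from a triple bond to a double bond. At the saddle point the reacting atoms form a ring of six atoms.

And what stands at the right? Still one molecule, with every atom kept. C5 is now an aldehyde carbon, with O8 as its carbonyl oxygen and its one hydrogen in place. C9 now carries four different groups: its hydrogen, the trimethylsilylmethyl group, the aldehyde carbon C5 and the allene carbon C6. That makes C9 a stereocentre, drawn with one configuration. C6, C4 and C2 make up the allene: C6 carries one hydrogen, C4 stands in the middle with none, and C2 is a terminal methylene carbon.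

Energies are electronic, at B3LYP-D3(BJ)/def2-SVP in the gas phase, counted from the minimum at the reactant end of the path; how far a bond has come means the share made of its change in Wiberg bond order between the path's two ends. 24.9 kcal/mol is the barrier, -24.0 kcal/mol the reaction energy. At the saddle point C9-C6 measures 2.20 Å (bond order 0.32) and O8-C2 measures 1.79 Å (bond order 0.53). 39%: so far, on the mean, the two forming and breaking bonds have come at the saddle point; over 150 steps of the class, computed alike, the median is 39%, and the middle eight tenths run from 32% to 40%: this step lies at that median. Of these steps the half with a reaction energy of -23.1 kcal/mol or under has its saddle points at a median of 37%, the other half at 40%: in this class the bonds have come less far at the saddle points of the more downhill steps; this step is of the more downhill half. Three classes computed alike, in the order of their median reaction energies, each with that median and with the median of how far the bonds have come at its saddle points: a 1,3-dipolar cycloaddition of a nitrile oxide to an alkene, 1,479 steps: -34.6 kcal/mol, 26%; this step's class, 150 steps: -23.1 kcal/mol, 39%; a loss of carbon monoxide from a pyrrole-2,3-dione to an imidoylketene, 193 steps: +37.8 kcal/mol, 74%. A next step of this step's class has 7 points to allow for around the class's median: eight of ten or more of its steps keep within that; less far the more downhill that next step is. At the more reliable ωB97M-V/def2-TZVP the median reaction energy for the 1,3-dipolar cycloaddition of a nitrile oxide to an alkene would be about -45 kcal/mol in place of -34.6 kcal/mol. At ωB97M-V/def2-TZVP the median reaction energy for the loss of carbon monoxide from a pyrrole-2,3-dione to an imidoylketene would be about +29 kcal/mol in place of +37.8 kcal/mol.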